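The forecaster could see the drawn structures, the list of bonds that change, and the kind of energy that was asked for. It could see no energy, no length and no bond order from any calculation. The reactant is `C[C@@H](O)[C@@H](O)C=O`, a four-carbon chain that ends in a formyl group. With labels it reads `C[C@@H:8](O)[C@H:9](C=O)[OH:1]`. C9 carries the formyl group, the hydroxyl oxygen O1 and the hydrogen H9. Its neighbour C8 carries a methyl group and a second hydroxyl group. The products are `C[CH2:8]O` and the two-carbon fragment `[O-]C=[C+:9][OH:1]`. On the way from one side to the other, C8-C9 breaks, C9-H9 breaks, and C8-H9 forms. The three reacting atoms C8, C9 and H9 make up a ring of three atoms at the transition state. C9 keeps O1 and the formyl carbon, and it is drawn with a positive formal charge in the fragment, while the former formyl oxygen is drawn with a negative one.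

The forecaster reasoned that the fragment left behind is a carbene centred on C9, and that the step is therefore the reverse of a carbene insertion into a bond between carbon and hydrogen. It reasoned that such insertions pass over low barriers, so that the reverse should have its transition state close to the product side. The forecaster argued that the hydroxyl group on C9 and the formyl group would help the developing carbene centre. It thought that the hydroxyl group on C8 would ease the transfer of H9. The forecaster held that a whole bond between two carbon atoms would still be given up for a weak carbene, so that the barrier should be very large. For the geometry, the forecaster expected the hydrogen transfer to be far gone at the saddle point. H9 should then stand closer to C8 than to C9. All of this led the forecaster to expect a late transition state.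

The geometry comes before the energy. In the reactant minimum the calculation gives C8-C9 measuring 1.54 Å at the reactant end of the path and C9-H9 measuring 1.11 Å. At the saddle point the three-membered ring shows C8-H9 at 1.30 Å and C9-H9 at 1.28 Å and C8-C9 at 2.06 Å at the transition state. For the two positions of the migrating hydrogen, C8-H9 at the transition state, 1.30 Å, and C9-H9, 1.28 Å, are about the same. When the transfer is complete, the calculation gives C8-H9 measuring 1.11 Å at the product end of the path.

How far each bond has gone is a matter of bond orders, and here by bond order is meant the Wiberg bond order in the IAO basis, by charge the IAO charge, at B3LYP-D3(BJ)/def2-SVP. The calculation finds a C8-H9 bond order of 0.44 at the transition state, a C9-H9 bond order of 0.43 and a C8-C9 bond order of 0.33. The bond from C9 to its hydroxyl oxygen is drawn single on both sides, and for it the calculation gives a C9-O1 bond order of 1.15. Expressed as progress, C8-H9 has made 47% of its change in bond order, and C9-H9 has made 52% of its change in bond order. For the carbon skeleton, C8-C9 has made 65% of its change in bond order. Averaged over the ring, the three forming and breaking bonds have made 55% of their change in bond order on average. The calculation also yields a synchronicity of 0.91 at the transition state, and along the path the bonds change in one stage. The charges on the ring atoms can be followed as well. The calculation assigns C9 with a charge of 0.04 e at the reactant end of the path and C9 with a charge of -0.09 e at the transition state. The migrating hydrogen appears as H9 with a charge of 0.13 e at the reactant end of the path and H9 with a charge of 0.18 e at the transition state.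

The remaining question is how high the saddle point lies. On the convention: what follows is electronic energy at M06-2X/def2-TZVP on geometries from B3LYP-D3(BJ)/def2-SVP in the gas phase wherever nothing else is named, with each barrier counted from the minimum at the reactant end of the path. The calculation gives a barrier of 91.5 kcal/mol in electronic energy above the minimum at the reactant end of the path at M06-2X/def2-TZVP//B3LYP-D3(BJ)/def2-SVP in the gas phase. For the whole step it gives a reaction energy of 70.9 kcal/mol in electronic energy between the minima at the two ends of the path at M06-2X/def2-TZVP//B3LYP-D3(BJ)/def2-SVP in the gas phase.

The guesses can now be taken one at a time. On the height of the saddle point, the blind forecast of 68.0 kcal/mol for the barrier in electronic energy above the minimum at the reactant end of the path at M06-2X/def2-TZVP//B3LYP-D3(BJ)/def2-SVP in the gas phase came out 23.5 kcal/mol too low. On the new bond to hydrogen, the blind forecast of 1.30 Å for C8-H9 at the transition state came out exactly right, which counts as a hit. On the bond that hydrogen leaves, the forecast of 1.35 Å for C9-H9 came out 0.07 Å too long, which counts as a hit. On the place of the saddle point along the path, the blind forecast that the transition state would be late does not hold: this is a central transition state.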